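`COC[C@@H:1]([CH3:4])[O:5][C:8](SC)=[S:7]`

What does this step do to its atoms, and what can I carry from it to a further step?

The reacting atoms form a ring of six, which you can walk as S7, H4, C4, C1, O5, C8 and back to S7, and all but the hydrogen stand labelled in the reaction as drawn: `COC[C@@H:1]([CH3:4])[O:5][C:8](SC)=[S:7]>>COC[CH:1]=[CH2:4].CS[C:8](=[O:5])[SH:7]`. The step drawn here, read from left to right, is a Chugaev elimination.

Take the molecules one at a time. On the left stands a single molecule, `COC[C@@H:1]([CH3:4])[O:5][C:8](=[S:7])SC`. Its C1 is a stereocentre, and a methoxymethyl group sits on it. C4 is a methyl carbon bonded to C1, and H4 is one of its three hydrogens. O5 links C1 to C8, a thiocarbonyl carbon whose doubly bonded sulfur is S7; a methylthio group also sits on C8.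

On the right stand two molecules. One is `C=CCOC`, an allyl methyl ether. The other is `CS[C:8](=[O:5])[SH:7]`, a carbonyl compound with a thiol group on C8.

Now the bonds, read between the two sides. The H4-S7 bond is new. The H4-C4 bond breaks, and the C1-O5 bond breaks. C4-C1 rises to a double bond. O5-C8 rises to a double bond, and C8-S7 drops to a single bond. C1 is an alkene carbon on the right, and the stereocentre is gone.

The class is one in which one molecule becomes two; both reaction energies are taken between the separate, relaxed molecules of the two sides, the reactant side's energy being taken off the product side's; a single level serves throughout, B3LYP-D3(BJ)/def2-SVP in the gas phase, for geometries and harmonic frequencies too; free energies are for ideal gases at 298.15 K, each species at 1 atm. This step has an electronic reaction energy of 18.6 kcal/mol; in free energy it stands at 0.8 kcal/mol: a correction of -17.8 kcal/mol. The entropy term alone comes to -13.6 kcal/mol: two molecules move and turn freely where one did, and what was vibration is now free motion; the rest of the correction, -4.2 kcal/mol, is zero-point energy and thermal enthalpy. Leaving the class aside and counting all 8,144 computed steps in which one molecule becomes two, none larger than 24 non-hydrogen atoms, the median correction is -15.1 kcal/mol, four in five from -17.1 kcal/mol to -13.3 kcal/mol; without a class to go by, the estimate is the electronic reaction energy less 15.1 kcal/mol, give or take 2.0 kcal/mol. That margin comes from the steps counted, most of which lose a small molecule, and does not hold for every class: many steps that split a molecule take off about 18 kcal/mol. Narrowed to this class (152 counted steps) the median correction is -18.1 kcal/mol and four in five fall between -19.3 kcal/mol and -17.2 kcal/mol; the step told here stands inside that range. On a further step of the class the estimate of the reaction energy in free energy is its electronic reaction energy less 18.1 kcal/mol, give or take 1.2 kcal/mol (how far that range reaches from its median); a margin here is on the correction alone, not on the reaction energy's own accuracy. The coarser rule, worked on this step, gives 3.5 kcal/mol where the calculation has 0.8 kcal/mol: 2.7 kcal/mol apart, outside the coarser rule's margin of 2.0 kcal/mol. With the class known, 18.6 kcal/mol less 18.1 kcal/mol comes to 0.5 kcal/mol, which leaves 0.3 kcal/mol to the computed 0.8 kcal/mol, inside the class's margin of 1.2 kcal/mol; on this step the class's rule is the closer of the two.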